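How high is the barrier for `[cH:10]1[cH:4][n:9][n:6][cH:5][n:3]1.C1CC([CH:1]=[CH2:11])C1>>C1CC([C@H:1]2[C@H:5]3[N:6]=[N:9][C@H:4]([CH:10]=[N:3]3)[CH2:11]2)C1`, and how far does that number differ from one level of theory to another?

Start with the bonds that have to be made: C4-C11 and C5-C1. Look at the six-membered ring of `[cH:10]1[cH:4][n:9][n:6][cH:5][n:3]1`. Two paths run through it between C4 and C5, one by way of N9 and N6, the other by way of C10 and N3. The alkene `[CH2:11]=[CH:1]C1CCC1` brings two carbons: C1, which carries the four-membered ring, and the methylene end C11. C4 takes C11 and C5 takes C1, so a second ring closes across the first and the product is bicyclic.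

And what has to be broken? In the drawing no two atoms part company; what gives way is bond order. C11-C1 drops to a single bond. C4-N9, N6-C5, C10-C4 and C5-N3 each drop to a single bond as well. N9-N6 rises to a double bond, and C10-N3 rises to a double bond.

As drawn, from left to right, this step is a Diels-Alder reaction of an azine with an alkene or allene.

Now for the energies. The saddle point and the minima on both sides were optimised at B3LYP-D3(BJ)/def2-SVP in the gas phase, and each other level below is a single point on those structures. Two questions are open. How high is the barrier at the level of the optimisation, and what energy lies between the two sides? How far do those numbers differ at each other level?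

A word on bookkeeping: unless something else is named, an energy here is an electronic energy at B3LYP-D3(BJ)/def2-SVP in the gas phase and a barrier is counted from the separated molecules.

For the step as drawn, the calculation gives a barrier of 14.5 kcal/mol in electronic energy above the separated molecules at B3LYP-D3(BJ)/def2-SVP in the gas phase. Across the whole step there is a reaction energy of -16.9 kcal/mol in electronic energy between the separate, relaxed molecules of the two sides at B3LYP-D3(BJ)/def2-SVP in the gas phase.

Take M06-2X/6-31G(d) next. Its single point yields a barrier of 13.9 kcal/mol in electronic energy above the separated molecules at M06-2X/6-31G(d)//B3LYP-D3(BJ)/def2-SVP in the gas phase. For the two sides of the step we have a reaction energy of -23.5 kcal/mol in electronic energy between the separate, relaxed molecules of the two sides at M06-2X/6-31G(d)//B3LYP-D3(BJ)/def2-SVP in the gas phase. As for the shift, with B3LYP-D3(BJ)/def2-SVP as the reference, M06-2X/6-31G(d)//B3LYP-D3(BJ)/def2-SVP moves the barrier, counted from the separated molecules, by no more than 0.6 kcal/mol, in electronic energy in the gas phase: the two values count as about the same.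

Now turn to PBE0-D3(BJ)/def2-TZVP. Here the saddle point stands at a barrier of 13.5 kcal/mol in electronic energy above the separated molecules at PBE0-D3(BJ)/def2-TZVP//B3LYP-D3(BJ)/def2-SVP in the gas phase. The two sides are separated by a reaction energy of -22.6 kcal/mol in electronic energy between the separate, relaxed molecules of the two sides at PBE0-D3(BJ)/def2-TZVP//B3LYP-D3(BJ)/def2-SVP in the gas phase. Write the shift down as well: with B3LYP-D3(BJ)/def2-SVP as the reference, PBE0-D3(BJ)/def2-TZVP//B3LYP-D3(BJ)/def2-SVP moves the barrier, counted from the separated molecules, by no more than 1.0 kcal/mol, in electronic energy in the gas phase: the two values count as about the same.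

Two more remain, and we take them as a pair. The one with the basis set of the optimisation comes first, and for it the calculation has a barrier of 16.8 kcal/mol in electronic energy above the separated molecules at ωB97X-D/def2-SVP//B3LYP-D3(BJ)/def2-SVP in the gas phase. Its figure for the two sides is a reaction energy of -23.0 kcal/mol in electronic energy between the separate, relaxed molecules of the two sides at ωB97X-D/def2-SVP//B3LYP-D3(BJ)/def2-SVP in the gas phase. On the shift, with B3LYP-D3(BJ)/def2-SVP as the reference, ωB97X-D/def2-SVP//B3LYP-D3(BJ)/def2-SVP gives a barrier, counted from the separated molecules, that is 2.3 kcal/mol higher, in electronic energy in the gas phase.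

Its partner, with the other basis set, brings us to a barrier of 18.0 kcal/mol in electronic energy above the separated molecules at ωB97X-D/6-311+G(d,p)//B3LYP-D3(BJ)/def2-SVP in the gas phase. The two sides of the step stand at a reaction energy of -20.8 kcal/mol in electronic energy between the separate, relaxed molecules of the two sides at ωB97X-D/6-311+G(d,p)//B3LYP-D3(BJ)/def2-SVP in the gas phase. That leaves the final shift: with B3LYP-D3(BJ)/def2-SVP as the reference, ωB97X-D/6-311+G(d,p)//B3LYP-D3(BJ)/def2-SVP gives a barrier, counted from the separated molecules, that is 3.5 kcal/mol higher, in electronic energy in the gas phase.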